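Groups around the reacting atoms, straight off the drawing: `CO[C:8]1=[CH:5][C@@H:4]2[C:10](=O)[O:9][C@H:2]1[C:6](SC)=[C:1]2C>>CO[c:8]1[cH:5][cH:4][c:1](C)[c:6](SC)[cH:2]1.O=[C:10]=[O:9]`. C2 and C4 each carry one hydrogen, and an ester link holds them, C2 through the ring oxygen O9 and C4 through the carbonyl carbon C10. Next to C2 sit C8, which bears a methoxy group, and C6, which bears a methylthio group. Next to C4 sit C5, which bears a hydrogen, and C1, which bears a methyl group. In the reactant C8 is double-bonded to C5, and C6 is double-bonded to C1. Counting the rings as drawn, C2, C8, C5, C4, C1 and C6 make a six-membered carbon ring. C2, O9, C10, C4, C1 and C6 make a second six-membered ring, and C2, O9, C10, C4, C5 and C8 make a third. In this step C4-C10 breaks and C2-O9 breaks. O9-C10 rises to a double bond, and C10 leaves with both its oxygens as carbon dioxide. New in the other product is a benzene ring on those six carbons, where C2 and C4 now bear a hydrogen and their two ring neighbours alone. A card (the numbers of one class's reactions, counted together) of this reaction's class rests on 47 reactions that we have computed ourselves; each is, as drawn, a retro-Diels-Alder loss of carbon dioxide from the bicyclic adduct of a 2-pyrone and an alkyne; they all start from the adduct of 2-pyrone, or a 2-pyrone with one group at position 3, 4, 5 or 6, and a disubstituted alkyne; they have 11 to 15 non-hydrogen atoms in all. Energies are electronic energies at ωB97M-V/def2-TZVP//B3LYP-D3(BJ)/def2-SVP in the gas phase; a barrier counts from the minimum at the reactant end of the path. On the card the middle eight tenths of the barriers run from 16.9 kcal/mol to 21.3 kcal/mol, around a median of 19.2 kcal/mol. As an estimate for a member left out, the median of the others has a mean absolute error of 1.9 kcal/mol; for 68% of the members it lies within two kcal/mol. For this reaction the estimate, the median of the other members, is 19.2 kcal/mol. Computed, this reaction's barrier comes to 22.4 kcal/mol. The range of eight in ten of the card's barriers has this one over its upper end. At 3.2 kcal/mol too low, the estimate's miss is larger than the card's mean error of 1.9 kcal/mol. At the saddle point, C4-C10 spans 1.67 Å to 1.81 Å over the card's middle eight tenths, is estimated at 1.74 Å and calculated at 1.73 Å; C2-O9 spans 1.88 Å to 1.96 Å over the card's middle eight tenths, is estimated at 1.93 Å and calculated at 1.96 Å.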